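What sits on the reacting carbons? One partner, `C[C:6](Cl)=[C:7]=O`, is a ketene whose end carbon C6 bears a methyl group and a chlorine atom. C6 is doubly bonded to C7, and C7 is doubly bonded to an oxygen. The other partner, `CC(C)C=[C:8]=[O:9]`, is also a ketene. Its C8 is doubly bonded to O9 and to a carbon that bears one hydrogen and an isopropyl group.

Which bonds must change? The reaction as drawn is `C[C:6](Cl)=[C:7]=O.CC(C)C=[C:8]=[O:9]>>CC(C)/C=[C:8]1/[C@@:6](C)(Cl)[C:7](=O)[O:9]1`. C6-C8 forms and joins the partners through two carbons. C7-O9 forms as well, so a ring closes. Two bonds form and none breaks. C6-C7 drops to a single bond, and C8-O9 drops to a single bond. Two double bonds stay: the one from C8 to the carbon with the isopropyl group, and the one from C7 to its outer oxygen.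

What does the product look like? The product as drawn has a four-membered ring of three carbons and one oxygen. Within that ring, C8 is bound to C6 and O9, and C7 is bound to C6 and O9. C7 and O9 make up a ring ester, with C7 as its carbonyl carbon. C6 now holds four different groups: the methyl group, the chlorine atom, C7 and C8. The product is drawn with one configuration at C6. No atom carries a formal charge in any of the three structures.

How high is the saddle point on the way from the two partners to this product?

Each number in a solvent rests on single points at the gas-phase geometries, in electronic energy at B3LYP-D3(BJ)/def2-SVP, and is set against the gas phase; the barrier is counted from the complex of the two partners; up to 0.5 kcal/mol counts as about the same. The calculation gives this step a barrier of 20.5 kcal/mol in the gas phase.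

With the conductor-like model, acetonitrile lowers the barrier by 3.5 kcal/mol; toluene lowers it by 1.8 kcal/mol. With SMD, acetonitrile lowers the barrier by 3.0 kcal/mol; toluene lowers it by 1.3 kcal/mol. The conductor-like model and SMD lie within 0.5 kcal/mol of each other in the barrier, for each solvent.

Which atoms carry the change in bonding?

By charge is meant the IAO charge. As drawn, the labelled atoms are C6, the carbon with the methyl group and the chlorine atom; C7, the carbonyl carbon of that partner; C8, the central carbon of the other ketene; and O9, its oxygen: C6-C8 forms, C7-O9 forms, C6-C7 drops to a single bond and C8-O9 drops to a single bond. The labelled atoms bear about as much charge, whatever its sign, at the transition state as at the reactant end of the path. In every 100 steps computed alike whose labelled atoms bear about as much charge, signs aside, at the transition state, acetonitrile in the conductor-like model lowers the barrier in 48, raises it in 17 and leaves it about the same in 35: this step belongs to the 48 with the lower barrier; in SMD acetonitrile lowers this step's barrier.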